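When this boron compound meets the aldehyde, which bonds change, and how do they change along the path?

Let us begin with the bonds that have to be made and broken in `C[C:2]#[C:9][CH2:6][B:4]1OCCO1.FC(F)[CH:8]=[O:1]>>C[C:2](=[C:9]=[CH2:6])[C@@H:8](C(F)F)[O:1][B:4]1OCCO1`: C2-C8 forms, B4-O1 forms and C6-B4 breaks. As drawn, from left to right, this step is a propargylboration of an aldehyde, in which the far end of the triple bond takes the carbonyl carbon over a ring of six.

Read the left side first. C2 carries the methyl group and is tied to C9 by the triple bond. C9 is bonded to the methylene carbon C6, and C6 is bonded to B4. B4 belongs to a ring of five atoms, which it shares with two oxygen atoms and two carbon atoms. In the partner, C8 is the carbonyl carbon, double-bonded to O1, and it bears a hydrogen and the difluoromethyl group.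

Now read the right side. O1 stands on both C8 and B4, C2 is bonded to C8, and C6 is a methylene end that no longer holds B4. O1-C8 drops to a single bond. C9-C6 rises to a double bond. C2-C9, a triple bond on the left, stands as a double bond on the right. Walk round the ring of six and you pass B4, O1, C8, C2, C9 and C6, then return to B4.

Two conventions come next. Unless something else is named, barriers are counted from the complex of the two partners and given in electronic energy, in the gas phase, at B3LYP-D3(BJ)/def2-SVP. Likewise, by bond order is meant the Wiberg bond order in the IAO basis.

With those in hand, watch three pairs of atoms: B4 and O1, C6 and B4, C2 and C8. At 24% of the stretch of the path in which the bonds change, the electronic energy at B3LYP-D3(BJ)/def2-SVP in the gas phase is 7.1 kcal/mol above the complex of the two partners, with C2-C8 at 2.71 Å (bond order 0.08), B4-O1 at 1.82 Å (0.39), C6-B4 at 1.62 Å (0.86).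

Where does the transition state lie? The transition state is reached at 48% of the stretch of the path in which the bonds change. The three forming and breaking bonds have made 35% of their change in bond order at the transition state, on average: by that measure (under 40% early, over 60% late) it is early; where it lies on the way, in per cent of the stretch, is another measure. The calculation finds for the climb to it a barrier of 8.7 kcal/mol in electronic energy above the complex of the two partners at B3LYP-D3(BJ)/def2-SVP in the gas phase. Beside that stands a barrier of 11.4 kcal/mol in electronic energy above the complex of the two partners at ωB97M-V/def2-TZVP//B3LYP-D3(BJ)/def2-SVP in the gas phase.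

Now compare the bonds at that saddle point. B4 takes part in two of them, and C2-C8 is the third. Which has come further at the transition state, B4-O1 or C2-C8? B4-O1 is further along than C2-C8 at the transition state. And how do B4-O1 and C6-B4 stand there? At the transition state, B4-O1 is further along than C6-B4.

Then take the whole path: do the bonds change together or one after the other? Along the path C6-B4 lags behind B4-O1. Bond by bond, B4-O1 is half changed at 40% of the stretch of the path in which the bonds change, C2-C8 is half changed at 62% of that stretch and C6-B4 is half changed at 67% of that stretch. The path has a single stage.

Finally, return to the same three pairs of atoms, C2 and C8, B4 and O1, C6 and B4. At 98% of the stretch of the path in which the bonds change, the electronic energy at B3LYP-D3(BJ)/def2-SVP in the gas phase is 22.6 kcal/mol below the complex of the two partners, with C2-C8 at 1.55 Å (bond order 0.92), B4-O1 at 1.37 Å (1.07), C6-B4 at 2.40 Å (0.10). The path goes on beyond the point at 98% of that stretch: the energy there is still 16.4 kcal/mol above the minimum at the product end of the path. The calculation gives a reaction energy of -39.0 kcal/mol in electronic energy between the minima at the two ends of the path at B3LYP-D3(BJ)/def2-SVP in the gas phase.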